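Notes for later, the step with both sides as drawn: `O([C@@]([O-:1])([NH+:10]1CCCC1)c1cccnc1SCC(=O)Nc1cc(ccc1C)C)C.c1[nH:5][c:8](ccc1)=[O:3]>>[N:10]1([C@@]([OH:1])(c2c(nccc2)SCC(=O)Nc2cc(ccc2C)C)OC)CCCC1.[OH:3][c:8]1[n:5]cccc1`.

The forecaster thought that two opposite charges on atoms bonded to the same carbon would be poorly stabilised in the gas phase. It reasoned that the alkoxide oxygen O1 would be a very strong base and that the ammonium at N10 would be a strong acid. The forecaster pictured the pyridone as a two-way shuttle that would give H5 from N5 to O1 and take H10 from N10 at O3. The forecaster expected the reactants to lie tightly bound in a cyclic array. The barrier should mostly reflect reorganisation of that array and a lost amide-like balance in the shuttle. Moving the protons was thought to pose no real difficulty. The forecaster argued that the alkoxide would pull strongly on H5 and that H5 would move first. It reasoned that O3 would then become anion-like and draw H10 away from the ammonium. At the saddle point H10 should belong mainly to N10, with that bond noticeably stretched. The forming link between H10 and O3 should remain long at the saddle point.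

The drawing shows a proton relay by way of 2-pyridone which converts a zwitterionic tetrahedral adduct into the neutral form. Reading the drawing: two bonds form, O1-H5 and H10-O3, and two break, N10-H10 and N5-H5. O3-C8 is a double bond on the left and becomes a single bond on the right. In the substrate O1 carries the formal negative charge and N10 the formal positive charge. In the pyridone H5 is bonded to N5, and O3 to C8.

Energies next. Counting starts at the starting minimum, in gas-phase electronic energy; in that minimum the molecules lie together as one complex. The source of both geometries and energies is OrbMol v2, which is a neural network potential. How high is the step? The calculation arrives at a barrier of 3.9 kcal/mol. The blind forecast of 3.0 kcal/mol for the barrier lies 0.9 kcal/mol under the calculated value. For the full step there is a reaction energy that comes to -2.6 kcal/mol between the two end minima, where the products stay together as one complex. Only one starting conformer and arrangement of the partners was followed.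

Now the geometry, one picture at a time. The reactant has N10-H10 measuring 1.04 Å at the reactant end and an N5-H5 distance of 1.05 Å in the path's first minimum. The product has O1-H5 at 0.99 Å at the product end of the path and an H10-O3 distance of 1.00 Å at the path's end. Around H5, the saddle point shows an N5-H5 distance of 1.34 Å at the transition state and an O1-H5 distance of 1.16 Å at the saddle. GFN2-xTB gave the bond orders, of Wiberg's kind. In those terms H5 has a bond order of 0.37 for N5-H5 in the transition state and a bond order of 0.49 for O1-H5. On H10 the figures are a bond order of 0.70 for N10-H10 and a bond order of 0.18 for H10-O3. The pyridone part shows a bond order of 1.39 for O3-C8.

Two lengths remain. The breaking bond at N10 comes in with N10-H10 at 1.10 Å in the transition structure. The forecast of 1.14 Å for N10-H10 is 0.04 Å longer than the calculated value. For the forming bond at O3, the saddle point has an H10-O3 distance of 1.50 Å in the transition structure. The forecast of 1.42 Å for H10-O3 is 0.08 Å shorter than the calculated value. The potential stands in for ωB97M-V with def2-TZVPD. To agree with DFT on like steps, the energy of the saddle point was lowered by three tenths of a kcal/mol. The electronic energies contain no zero-point energy, and a hydrogen moves in this step.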